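Start with what is drawn. The acceptor `N#C[CH:1]=[CH2:3]` has a cyano group on C1, and C3 is the unsubstituted methylene end of its double bond. The partner `C[CH2:5][CH3:8]` is a plain alkane: C5 is the middle carbon, bearing a methyl group and H5, and C8 is a methyl end bearing H8. The products are `C[CH:5]=[CH2:8]` and `N#C[CH2:1][CH3:3]`. Reading one side against the other, H5-C1 forms and H8-C3 forms, while C5-H5 breaks and C8-H8 breaks. C5-C8 rises to a double bond, and C1-C3 drops to a single bond. The reacting atoms C1, C3, H8, C8, C5 and H5 close a ring of six at the transition state.

What would one expect from these structures alone? The forecaster pictured both hydrogens moving in the same kinetic step, and it expected no ionic or radical intermediate on the way. The forecaster reasoned that one alkene is simply traded for another, so the exchange should be close to neutral in energy. The forecaster inferred from this that the transition state would lie centrally between the two ends. The forecaster argued that the strong, unpolarised carbon-hydrogen bonds of an alkane would give up hydrogen reluctantly, and it expected a costly climb for that reason. The forecaster thought that the cyano group would polarise the double bond, making C3 the electrophilic end. The hydrogen going to C3 should then behave like a hydride, and the forecaster expected C8-H8 to change before H5-C1.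

Now the path itself, from the alkane side to the nitrile side. Two conventions are needed for it. For the energies, what follows is electronic energy at B3LYP-D3(BJ)/def2-SVP in the gas phase wherever nothing else is named, with each barrier counted from the complex of the two partners. For the bonds, the bond orders are of Wiberg's kind, in the IAO basis.

The place to look at the reactant end is the pair of contacts from H5 and H8 to the double bond, set against the two carbon-hydrogen bonds of propane. In the calculation, 2% into the stretch of the path in which the bonds change, the electronic energy at B3LYP-D3(BJ)/def2-SVP in the gas phase stands at 15.6 kcal/mol above the complex of the two partners; H5-C1 is 1.94 Å long (bond order 0.04), H8-C3 is 1.87 Å long (0.06), C5-H5 is 1.10 Å long (0.91), C8-H8 is 1.11 Å long (0.90).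

How high does the path go from there? The top of the computed profile is a barrier in electronic energy above the complex of the two partners at B3LYP-D3(BJ)/def2-SVP in the gas phase that comes to 42.5 kcal/mol. A single-point energy on the same geometry gives a barrier in electronic energy above the complex of the two partners at ωB97M-V/def2-TZVP//B3LYP-D3(BJ)/def2-SVP in the gas phase that comes to 50.0 kcal/mol. Regarding the height, the blind forecast of 55.0 kcal/mol for the barrier in electronic energy above the complex of the two partners at B3LYP-D3(BJ)/def2-SVP in the gas phase came out 12.5 kcal/mol too high.

Where on the path does that top sit? The calculation finds that the transition state comes at 50% of the stretch of the path in which the bonds change. On its position, the blind forecast that the transition state would be central holds: judged by how far the bond changes have come, the transition state is central.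

Next comes the sequence of the two transfers. Around C3 and C8, H8-C3 is half changed at 47% of the stretch of the path in which the bonds change, and C8-H8 is half changed at 47% of that stretch. On the side of C1 and C5, H5-C1 is half changed at 54% of that stretch, and C5-H5 is half changed at 53% of that stretch. As to the sequence, the blind forecast that C8-H8 would change before H5-C1 along the path has the numbers leaning in its favour: they put C8-H8 ahead, though not by enough on every measure for a firm call. The forecast that the path would run in one stage holds: along the path the bonds change in one stage.

What remains is the product end, where the same four distances are worth reading again, now with H5 and H8 sitting on the former acrylonitrile carbons. There, 99% into the stretch of the path in which the bonds change, the electronic energy at B3LYP-D3(BJ)/def2-SVP in the gas phase stands at 13.6 kcal/mol above the complex of the two partners; H5-C1 is 1.10 Å long (bond order 0.87), H8-C3 is 1.10 Å long (0.91), C5-H5 is 1.90 Å long (0.05), C8-H8 is 1.91 Å long (0.05).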